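The forecaster pictured one open chain whose two unsaturated ends would reach for each other.

The step as drawn is `c1coc([C:5](CCC/[CH:4]=[CH:8]/[CH:2]=[CH2:3])=[CH2:7])n1>>c1coc([C@:5]23CCC[C@@H:4]2[CH:8]=[CH:2][CH2:3][CH2:7]3)n1`. As drawn, from left to right, this step is an intramolecular Diels-Alder reaction.

What do the structures show? Carbons C4, C8, C2 and C3 make up the diene, with C3 as its methylene end. C5 and C7 are the two carbons of the alkene, and C5 also carries the oxazole ring. A three-carbon tether joins C5 to C4. Two bonds form, C3-C7 and C4-C5. The new C4-C5 bond closes a five-membered ring through the tether, and C3-C7 closes a six-membered ring. C2-C8 gains double-bond character in the drawn product, while C2-C3, C4-C8 and C5-C7 drop from double to single bonds.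

How high should the climb be? The forecaster reasoned that the tether would hold the two reacting ends close together. It thought that the oxazole ring would give the alkene only a mild electronic push, and it judged the diene to be unactivated. The forecaster argued that a trans arrangement of so short a tether would add to the cost.

Which forming bond should be the longer one? The forecaster reasoned that C5 would become a quaternary centre bearing the oxazole ring and the tether. It expected C4-C5 to be the longer bond for that reason. It expected C3-C7, between the two unsubstituted ends, to be the shorter one.

Where should the transition state sit along the path? The forecaster averaged the two forming bonds and judged that it would be central.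

Now the height of the climb. What follows is free energy (low modes after Grimme, 1 M) at ωB97M-V/def2-TZVP on geometries from B3LYP-D3(BJ)/def2-SVP in the gas phase wherever nothing else is named, with each barrier counted from the reactant at its lowest located minimum. The calculation gives a barrier of 29.3 kcal/mol in free energy (low modes after Grimme, 1 M) above the reactant at its lowest located minimum at ωB97M-V/def2-TZVP//B3LYP-D3(BJ)/def2-SVP in the gas phase. The blind forecast of 27.0 kcal/mol for the barrier in free energy (low modes after Grimme, 1 M) above the reactant at its lowest located minimum at ωB97M-V/def2-TZVP//B3LYP-D3(BJ)/def2-SVP in the gas phase came out 2.3 kcal/mol too low. Across the whole step, the computed figure is a -24.2 kcal/mol reaction energy in free energy (low modes after Grimme, 1 M) between the separate, relaxed molecules of the two sides at ωB97M-V/def2-TZVP//B3LYP-D3(BJ)/def2-SVP in the gas phase.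

What kind of saddle point is this? The optimised structure has a single imaginary frequency of 444i cm-1, and along the path the bonds change in one stage. Within that mode, C3-C7 makes up 70% of the stretching of the two forming bonds in the imaginary mode. The remaining motion is described by the matching figure: C4-C5 makes up 30% of the stretching of the two forming bonds in the imaginary mode.

Next, the two distances. The saddle point has C3-C7 at 2.16 Å at the transition state. The forecast of 2.15 Å for C3-C7 came out 0.01 Å too short, which counts as a hit. The same structure also has C4-C5 at 2.36 Å. As for this bond, the forecast of 2.45 Å for C4-C5 came out 0.09 Å too long, which counts as a hit. For scale, the path ends with C3-C7 at 1.54 Å at the product end of the path and C4-C5 at 1.54 Å.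

How far have the bonds come at the saddle point? Charges are IAO charges and bond orders are Wiberg bond orders in the IAO basis, at B3LYP-D3(BJ)/def2-SVP. The two new bonds stand at a C3-C7 bond order of 0.43 at the transition state and a C4-C5 bond order of 0.25. Along the diene carbons the calculation has a C3-C2 bond order of 1.48, a C2-C8 bond order of 1.36 and a C8-C4 bond order of 1.52. The alkene carbons share a C7-C5 bond order of 1.44. The pair of new bonds has a synchronicity of 0.75 at the transition state. Measured against the product, C3-C7 has covered 42% of the way to its product bond order at the transition state, and C4-C5 has covered 25% of the way to its product bond order. On average the two forming bonds stand at 34% of their change in bond order. The blind forecast that the transition state would be central does not hold: this is an early transition state.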